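`COC(OC)[C:9](=[CH2:8])[CH-:7][N+:5]#[C:6]C`

A methyl group sits on C6, C8 is a bare methylene end, and the dimethoxymethyl group sits on C9, right next to C8: `COC(OC)[C:9](=[CH2:8])[CH-:7][N+:5]#[C:6]C>>COC(OC)[C:9]1=[CH:7][N:5]=[C:6](C)[CH2:8]1`. As drawn, from left to right, this step is a 1,5-electrocyclisation of a C-vinyl nitrile ylide. The reactant is an open chain carrying two opposite formal charges: the minus stands on C7, which bears one hydrogen, and the plus on N5. N5 and C6 are joined by a triple bond, C9 and C8 by a double bond, and C7 and C9 by a single bond. The product is a ring of five atoms, N5 and four carbons, and it carries no formal charge. One new bond forms, C6-C8, joining the methyl-bearing carbon to the methylene end and closing the ring. No bond is lost outright; the other changes in the drawing are changes of bond order. C9-C8 drops to a single bond, and C7-C9 rises to a double bond. C6-N5, triple in the reactant, is drawn as a double bond in the product. C8 is now a ring methylene between C6 and C9, the one saturated carbon of the ring. Each reaction energy is the difference between the reactant and the product, each at its lowest located minimum: what the product side has, less what the reactant side has; a single level serves throughout, B3LYP-D3(BJ)/def2-SVP in the gas phase, for geometries and harmonic frequencies too; in this class one molecule becomes another. This step's reaction energy is -41.1 kcal/mol in electronic energy and -39.3 kcal/mol with zero-point energy: a correction of +1.8 kcal/mol. Every vibration keeps some energy even at absolute zero, its zero-point energy; no molecule is gained or lost here, so the correction reflects stiffer or softer vibrations, not more or fewer of them. Across all classes, over 14,077 computed steps in which one molecule becomes another (none larger than 26 non-hydrogen atoms), the corrections centre on a median of 0.0 kcal/mol, with four in five between -0.9 kcal/mol and +1.8 kcal/mol; so a step of no known class is estimated by its electronic reaction energy unchanged, with 1.8 kcal/mol as the margin. The 99 steps counted for this class have their median correction at +1.9 kcal/mol, and four in five of the corrections lie between +1.6 kcal/mol and +2.1 kcal/mol; this step's own correction lies inside that range. With the class known, add 1.9 kcal/mol to a further step's electronic reaction energy to get the one with zero-point energy, with a margin of 0.3 kcal/mol, that range's farthest reach from its median; both margins are on the correction between the two kinds of energy, neither on the level's own error. This step by the coarser rule: -41.1 kcal/mol unchanged, against -39.3 kcal/mol from the calculation, a gap of 1.8 kcal/mol, inside that rule's margin of 1.8 kcal/mol. Worked with the class's median, -41.1 kcal/mol plus 1.9 kcal/mol comes to -39.2 kcal/mol, 0.1 kcal/mol from the computed -39.3 kcal/mol, inside the class's margin of 0.3 kcal/mol; of the two the class's rule lands nearer. With the geometries unchanged, a better level, ωB97M-V/def2-TZVP, gives this step an electronic reaction energy of -50.1 kcal/mol.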